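`[cH:1]1[cH:7][cH:2][n:5][n:10][cH:3]1.O=[N+]([O-])/[CH:11]=[CH:8]/C1CC1>>O=[N+]([O-])[C@H:11]1[C@H:2]2[CH:7]=[CH:1][C@H:3]([N:10]=[N:5]2)[C@@H:8]1C1CC1`

`[cH:1]1[cH:7][cH:2][n:5][n:10][cH:3]1.O=[N+]([O-])/[CH:11]=[CH:8]/C(F)(F)F>>O=[N+]([O-])[C@H:11]1[C@H:2]2[CH:7]=[CH:1][C@H:3]([N:10]=[N:5]2)[C@@H:8]1C(F)(F)F`

The two reactions shown share their class: either one, taken from left to right as drawn, is a Diels-Alder reaction of an azine with an alkene or allene.

The cyclopropyl member carries a cyclopropyl group on C8 where the trifluoromethyl member carries a trifluoromethyl group, and this is the one change between the two structures. On the left-hand side of each reaction stand two separate molecules. One is a six-membered ring built from C1, C7, C2, N5, N10 and C3, with the two nitrogens adjacent. The other is an open chain with a double bond between C11 and C8 and a nitro group on C11. On the right-hand side stands one bicyclic molecule whose bridgeheads, C2 and C3, are joined by three bridges of two atoms each: C7 and C1, N5 and N10, C11 and C8. Two new bonds are present there, C2-C11 and C3-C8, and they link the two molecules of the left-hand side. No bond between two atoms is gone, but several change their drawn order. C11-C8 drops to a single bond, and so do C2-N5, N10-C3, C7-C2 and C1-C3. N5-N10 rises to a double bond, and C1-C7 rises to a double bond. The changed group sits directly on C8, one of the atoms whose bonds change: on the left-hand side C8 is an end of the double bond, and on the right-hand side it is bonded to C3 and C11.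

The four numbers rest on the structures optimised at B3LYP-D3(BJ)/def2-SVP; the reaction energies compared are electronic ones, for the gas phase; both reaction energies are defined alike: the difference between the separate, relaxed molecules of the two sides, with the left-hand side subtracted; lower means more negative or less positive, and a lower member is named only where the two differ by more than 1.0 kcal/mol. At B3LYP-D3(BJ)/def2-SVP the cyclopropyl member shows a reaction energy of -6.6 kcal/mol, the trifluoromethyl member one of -13.5 kcal/mol; the two differ by 6.9 kcal/mol, with the trifluoromethyl member the lower. The cyclopropyl member's reaction energy at B3LYP-D3(BJ)/def2-TZVP amounts to 0.7 kcal/mol, the trifluoromethyl member's to -6.0 kcal/mol: the trifluoromethyl member is lower in reaction energy by 6.7 kcal/mol. The trifluoromethyl member's reaction energy less the cyclopropyl member's equals the energy of an exchange on paper, in which the trifluoromethyl member's reaction runs forwards and the cyclopropyl member's backwards. The cyclopropyl member's reaction energy shifts by +7.3 kcal/mol between B3LYP-D3(BJ)/def2-SVP and B3LYP-D3(BJ)/def2-TZVP; the trifluoromethyl member's shifts by +7.5 kcal/mol; the difference between the two changes by 0.2 kcal/mol, from -6.9 kcal/mol to -6.7 kcal/mol. For this class the count runs over 319 pairs, which draw on 277 reactions: one reaction energy shifts by 5.9 kcal/mol and a pair's difference by 0.6 kcal/mol (median sizes); in eight pairs out of ten the difference changes by 1.2 kcal/mol at most; 233 pairs can be ranked at B3LYP-D3(BJ)/def2-SVP, and at B3LYP-D3(BJ)/def2-TZVP the ranking is unchanged in 206, reversed in none and lost, as too close, in 27; this pair is one of the pairs counted for the class. In the case of one more pair from this class, take the difference at B3LYP-D3(BJ)/def2-TZVP to be its value at B3LYP-D3(BJ)/def2-SVP: within 1.2 kcal/mol of that value eight times out of ten; in 206 of the 233 ranked pairs the lower member stays the same; a difference changes by 0.6 kcal/mol in the median, a reaction energy on its own shifts by 5.9 kcal/mol: at least twice as much; whether either level is right in itself, these counts do not say. For this pair the rule is off by 0.2 kcal/mol, a miss within the 1.2 kcal/mol that covers eight pairs in ten; the ranking is the same both times: the trifluoromethyl member lies lower at B3LYP-D3(BJ)/def2-SVP and at B3LYP-D3(BJ)/def2-TZVP.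

How often such an estimate holds was counted on some computed cases of the class; for further cases it may hold less often.

For steps of this kind the more reliable ωB97M-V/def2-TZVP puts the reaction energy about 10 kcal/mol lower than B3LYP-D3(BJ)/def2-TZVP does, which would make it about -9 kcal/mol for the cyclopropyl member and about -16 kcal/mol for the trifluoromethyl member. In electronic energy the step for the cyclopropyl member is therefore downhill, not uphill.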